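The reactant `[O:5]=[CH:1][c:8]1[cH:6]nc[nH]1` is a five-membered ring with two nitrogen atoms. C8 is a ring carbon that carries the aldehyde group, whose carbon is C1 and whose oxygen is O5. On one side C8 is joined to the ring nitrogen that bears a hydrogen, on the other to C6, a ring carbon with one hydrogen and a bare nitrogen as its further neighbour.

What has to happen to reach `[C-]1=[NH+]C=N[C@H]2O[C@@H]12`? Read from the labelled reaction `c1n[cH:6][c:8]([CH:1]=[O:5])[nH]1>>C1=N[C@H:6]2[O:5][C@H:1]2[C-:8]=[NH+]1`, C8-C6 breaks. C1-C6 forms, and C1 now stands between C8 and C6, so the ring has six members. O5-C6 forms as well, which closes a three-membered ring of C1, O5 and C6. O5-C1 drops to a single bond. In the product as drawn, C8 bears a negative formal charge and the neighbouring nitrogen a positive one.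

The saddle point and the two minima beside it were optimised at B3LYP-D3(BJ)/def2-SVP. How high is the barrier of this step, and how does the number move when the energy is taken at the other levels? To fix the terms, energies are given in electronic energy at B3LYP-D3(BJ)/def2-SVP in the gas phase, unless something else is named, and a barrier is counted from the minimum at the reactant end of the path.

The shifts come before the barriers. For the first of the other levels the calculation gives this result: in electronic energy in the gas phase, the change from B3LYP-D3(BJ)/def2-SVP to M06-2X/def2-TZVP//B3LYP-D3(BJ)/def2-SVP raises the barrier, counted from the minimum at the reactant end of the path, by 2.6 kcal/mol.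

For the second of them the calculation finds that, in electronic energy in the gas phase, the change from B3LYP-D3(BJ)/def2-SVP to ωB97M-V/def2-TZVP//B3LYP-D3(BJ)/def2-SVP raises the barrier, counted from the minimum at the reactant end of the path, by 1.4 kcal/mol.

What are the barriers themselves, in the same order of levels? According to the calculation, with the saddle point and the minima on both sides kept as optimised at B3LYP-D3(BJ)/def2-SVP, the barrier in electronic energy above the minimum at the reactant end of the path in the gas phase comes to 119.8 kcal/mol at B3LYP-D3(BJ)/def2-SVP, 122.4 kcal/mol at M06-2X/def2-TZVP and 121.3 kcal/mol at ωB97M-V/def2-TZVP.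

What does the step cost between its two ends? At the geometry's own level the calculation gives an 81.3 kcal/mol reaction energy in electronic energy between the minima at the two ends of the path at B3LYP-D3(BJ)/def2-SVP in the gas phase. Next comes a 75.9 kcal/mol reaction energy in electronic energy between the minima at the two ends of the path at M06-2X/def2-TZVP//B3LYP-D3(BJ)/def2-SVP in the gas phase. The remaining value the calculation gives is a 76.7 kcal/mol reaction energy in electronic energy between the minima at the two ends of the path at ωB97M-V/def2-TZVP//B3LYP-D3(BJ)/def2-SVP in the gas phase.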